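Start with the drawing alone: `[CH2:7]=[O+:2][O-:3].CN(C)[CH:5]=[CH2:9]>>CN(C)[C@@H:5]1[CH2:7][O:2][O:3][CH2:9]1`. The dimethylamino group sits on C5, whose double-bond partner C9 carries only hydrogens. C7 is a methylene end bonded to the positively charged O2, and O3 next to it bears the negative charge. C7-C5 forms and O3-C9 forms, while C7-O2 drops to a single bond and C5-C9 drops to a single bond. A five-membered ring results. The step drawn here, read from left to right, is a 1,3-dipolar cycloaddition of a carbonyl oxide to an alkene.

What could one say of the climb from the structures alone? The forecaster reasoned that the amino group should raise the alkene's filled orbital toward the empty orbital of the dipole, and that this should lower the barrier. It expected the saddle to stand close above the separated molecules, with a complex of the partners below them. For the overall energy, the forecaster argued that two new sigma bonds would replace a weak oxygen-oxygen interaction and a carbon-carbon double bond, but it was mistaken about the oxygens: O2-O3 stays intact, and the pi bonds lost are those of C7-O2 and C5-C9. It expected a strongly downhill step, and it thought the amino group would change that picture little.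

Before any number can mean anything, its terms have to be agreed: the level is ωB97M-V/def2-TZVP//B3LYP-D3(BJ)/def2-SVP in the gas phase and the energies are given in electronic energy, unless something else is named; a barrier is counted from the separated molecules. How high, then, is the saddle? The calculation arrives at a barrier in electronic energy above the separated molecules at ωB97M-V/def2-TZVP//B3LYP-D3(BJ)/def2-SVP in the gas phase that comes to 3.6 kcal/mol. The blind forecast of 2.0 kcal/mol for the barrier in electronic energy above the separated molecules at ωB97M-V/def2-TZVP//B3LYP-D3(BJ)/def2-SVP in the gas phase was 1.6 kcal/mol too low, which counts as a hit.

Is that figure the whole answer? With zero-point energy in the count, there stands a barrier in electronic energy with zero-point energy above the separated molecules at ωB97M-V/def2-TZVP//B3LYP-D3(BJ)/def2-SVP in the gas phase that comes to 5.2 kcal/mol. Enthalpy brings a barrier in enthalpy above the separated molecules at ωB97M-V/def2-TZVP//B3LYP-D3(BJ)/def2-SVP in the gas phase that comes to 4.5 kcal/mol. Free energy is the next kind to ask about, and for it the computed saddle gives a barrier in free energy (harmonic, 1 atm) above the separated molecules at ωB97M-V/def2-TZVP//B3LYP-D3(BJ)/def2-SVP in the gas phase that comes to 17.0 kcal/mol. Does the treatment of the low modes matter? Here it leaves a barrier in free energy (low modes after Grimme, 1 atm) above the separated molecules at ωB97M-V/def2-TZVP//B3LYP-D3(BJ)/def2-SVP in the gas phase that comes to 17.3 kcal/mol.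

One choice remains open. The standard state of a free energy names the concentration at which every species is taken, a set pressure for a gas and a set molarity for a dissolved species. The molar standard state brings a barrier in free energy (harmonic, 1 M) above the separated molecules at ωB97M-V/def2-TZVP//B3LYP-D3(BJ)/def2-SVP in the gas phase that comes to 15.1 kcal/mol. With the low modes after Grimme, it brings a barrier in free energy (low modes after Grimme, 1 M) above the separated molecules at ωB97M-V/def2-TZVP//B3LYP-D3(BJ)/def2-SVP in the gas phase that comes to 15.5 kcal/mol.

From where should the count begin? A second starting point puts the climb at a barrier in electronic energy above the complex of the two partners at ωB97M-V/def2-TZVP//B3LYP-D3(BJ)/def2-SVP in the gas phase that comes to 8.5 kcal/mol. In free energy the same starting point gives a barrier in free energy (harmonic, 1 atm) above the complex of the two partners at ωB97M-V/def2-TZVP//B3LYP-D3(BJ)/def2-SVP in the gas phase that comes to 11.6 kcal/mol. How far apart do the two zeros lie? Counted from the complex of the two partners the barrier in electronic energy at B3LYP-D3(BJ)/def2-SVP in the gas phase is 6.9 kcal/mol higher than counted from the separated molecules. Keep basis-set superposition in mind: with a double-zeta basis, partners that sit close use each other's basis functions, so the complex and the saddle point both come out a few kcal/mol too low relative to the separated molecules.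

Where does the step lead? The path has a reaction energy in electronic energy between the minima at the two ends of the path at ωB97M-V/def2-TZVP//B3LYP-D3(BJ)/def2-SVP in the gas phase that comes to -58.4 kcal/mol. The geometry's own method gives a reaction energy in electronic energy between the minima at the two ends of the path at B3LYP-D3(BJ)/def2-SVP in the gas phase that comes to -52.0 kcal/mol. The free molecules show a reaction energy in electronic energy between the separate, relaxed molecules of the two sides at ωB97M-V/def2-TZVP//B3LYP-D3(BJ)/def2-SVP in the gas phase that comes to -63.7 kcal/mol. The blind forecast of -55.0 kcal/mol for the reaction energy in electronic energy between the separate, relaxed molecules of the two sides at ωB97M-V/def2-TZVP//B3LYP-D3(BJ)/def2-SVP in the gas phase was 8.7 kcal/mol too high.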